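A: In `C[C@@H:3](Cc1ccccc1)[C:1](=O)[CH:5]=[N+:4]=[N-:2]>>C[C@@H:3](Cc1ccccc1)[CH:5]=[C:1]=O.[N:4]#[N:2]`, which bonds have to be made and broken, and what is each molecule on the two sides?

B: C3-C5 has to form, while C3-C1 and C5-N4 have to break. As drawn, from left to right, this step is a Wolff rearrangement. On the left stands one molecule, a diazo ketone. Its carbonyl carbon, C1, is bonded to C3 on one side and to C5 on the other. C3 is a stereocentre and carries a hydrogen, a methyl group and a benzyl group beside its bond to C1. C5 carries one hydrogen and the diazo group, in which N4 bears the formal positive charge and the terminal N2 the formal negative charge. On the right stand two molecules. One is a ketene, in which C1-C5 rises to a double bond and C1 is the carbon between C5 and the oxygen. C3 and its three substituents are now bonded to C5, the carbon that held the diazo group on the left. The other molecule is dinitrogen, made of N4 and N2. There N4-N2 rises to a triple bond, and neither nitrogen bears a formal charge. In this class one molecule becomes two; both reaction energies are differences between the separate, relaxed molecules of the two sides, product side less reactant side; the level is B3LYP-D3(BJ)/def2-SVP in the gas phase, for geometries and harmonic frequencies too. The correction of this step is -2.9 kcal/mol: its reaction energy is -20.7 kcal/mol in electronic energy and -23.6 kcal/mol with zero-point energy. Every vibration keeps some energy even at absolute zero, its zero-point energy; two molecules made from one have fewer vibrations together than the one had. Whatever the class, over 8,144 computed steps in which one molecule becomes two, the largest with 24 non-hydrogen atoms, the corrections have their median at -3.8 kcal/mol; -5.0 kcal/mol to -2.4 kcal/mol holds four in five; where no class is known, take 3.8 kcal/mol off the electronic reaction energy and keep a margin of 1.4 kcal/mol. Within the class, over 110 counted steps, the correction has its median at -2.9 kcal/mol; -3.0 kcal/mol to -2.7 kcal/mol holds four of five; this step lies inside that range. Knowing the class sharpens the estimate: take 2.9 kcal/mol off the electronic reaction energy of a further step to reach the one with zero-point energy, margin 0.2 kcal/mol, that range's farthest reach from its median; neither margin says how accurate a reaction energy is at this level: each measures the spread of the correction. This step by the coarser rule: -24.5 kcal/mol, against -23.6 kcal/mol from the calculation, a gap of 0.9 kcal/mol, inside that rule's margin of 1.4 kcal/mol. With the class's median, -20.7 kcal/mol less 2.9 kcal/mol, the estimate for this step, -23.6 kcal/mol, meets the computed value to the tenth; of the two the class's rule lands nearer. For steps of this kind the more reliable ωB97M-V/def2-TZVP puts the electronic reaction energy about 11 kcal/mol lower than B3LYP-D3(BJ)/def2-SVP does, which would make it about -32 kcal/mol for this step.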